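`C[S:7]C.CCC[CH2:9][Cl:8]`

Two methyl groups sit on S7, while C9 carries a propyl chain, two hydrogens and Cl8, as the step drawn here sets out: `C[S:7]C.CCC[CH2:9][Cl:8]>>CCC[CH2:9][S+:7](C)C.[Cl-:8]`. The step drawn here, read from left to right, is a bimolecular alkylation of a sulfide by an alkyl halide to a sulfonium salt. S7 is neutral in the reactant and has two carbon neighbours. In the drawn product it has three carbon neighbours and a formal positive charge, and Cl8 stands alone as an anion. S7-C9 forms and C9-Cl8 breaks, and these are the only two bonds that change.

From these structures the forecaster reasoned that no group at C9 would stabilise a discrete carbocation. The forecaster concluded that the step should run in one stage with a single barrier and no intermediate. The forecaster argued that the new sulfur-carbon bond would be long and that the umbrella at carbon would have to invert. It reasoned that C9-Cl8 should stretch considerably before S7 could build up its bond, so the bond to Cl8 should change before S7-C9. The forecaster reasoned that a neutral start and an ion pair at the far end should give a central transition state. The forecaster judged that a neutral sulfide should be a nucleophile of limited power and that chloride on an unactivated primary carbon should be a leaving group of limited power. It reasoned that the barrier should reflect both.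

The path itself can now be followed from the reactant end. For all that comes, unless something else is named, an energy here is an electronic energy at B3LYP-D3(BJ)/ma-def2-SVP (with p functions on hydrogen) in a conductor-like polarizable continuum model of acetonitrile, and a barrier is counted from the complex of the two partners; the geometries were optimised in that medium too. By bond order is meant the Wiberg bond order in the IAO basis. The bonds to watch on the climb are S7-C9 and C9-Cl8. At 23% of the stretch of the path in which the bonds change the electronic energy at B3LYP-D3(BJ)/ma-def2-SVP (with p functions on hydrogen) in a conductor-like polarizable continuum model of acetonitrile is 12.6 kcal/mol above the complex of the two partners, with S7-C9 at 2.77 Å (bond order 0.13), C9-Cl8 at 2.17 Å (0.70).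

Where does the transition state lie? The transition state lies at 45% of the stretch of the path in which the bonds change. The blind forecast that the transition state would be central holds: the two forming and breaking bonds have made 46% of their change in bond order at the transition state, on average: by that measure (under 40% early, over 60% late) it is central; where it lies on the way, in per cent of the stretch, is another measure. On the sequence of the two bonds, the blind forecast that C9-Cl8 would change before S7-C9 along the path has the numbers leaning in its favour: the bond orders on the climb put C9-Cl8 ahead, though the lead is not wide enough on every measure for a firm call. Turning to the shape of the profile, the forecast that the path would run in one stage holds: along the path the bonds change in one stage.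

How high is the transition state? The calculation returns a barrier of 23.5 kcal/mol in electronic energy above the complex of the two partners at ωB97M-V/def2-TZVP//B3LYP-D3(BJ)/ma-def2-SVP (with p functions on hydrogen) in a conductor-like polarizable continuum model of acetonitrile. Beside it stands a barrier of 16.0 kcal/mol in electronic energy above the complex of the two partners at B3LYP-D3(BJ)/ma-def2-SVP (with p functions on hydrogen) in a conductor-like polarizable continuum model of acetonitrile. The blind forecast of 25.0 kcal/mol for the barrier in electronic energy above the complex of the two partners at B3LYP-D3(BJ)/ma-def2-SVP (with p functions on hydrogen) in a conductor-like polarizable continuum model of acetonitrile lies 9.0 kcal/mol over the calculated value.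

Beyond the saddle point, attention stays on S7-C9 and C9-Cl8. At 98% of the stretch of the path in which the bonds change the electronic energy at B3LYP-D3(BJ)/ma-def2-SVP (with p functions on hydrogen) in a conductor-like polarizable continuum model of acetonitrile is 0.0 kcal/mol above the complex of the two partners, with S7-C9 at 1.99 Å (bond order 0.88), C9-Cl8 at 2.92 Å (0.04). At 98% of that stretch the path is not yet at its end: the energy there lies 10.2 kcal/mol above the minimum at the product end of the path. The computed step comes with a -10.2 kcal/mol reaction energy in electronic energy between the minima at the two ends of the path at B3LYP-D3(BJ)/ma-def2-SVP (with p functions on hydrogen) in a conductor-like polarizable continuum model of acetonitrile.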